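Which bonds have to be made and which broken, atom by atom, can be read from the reaction as drawn: `O=[c:8]1[o:2][c:7](-c2ccc(C3OCCO3)s2)[n:6][s:4]1>>O=[C:8]=[O:2].c1cc([C:7]#[N+:6][S-:4])sc1C1OCCO1`. The step drawn here, read from left to right, is a loss of carbon dioxide from a 1,3,4-oxathiazol-2-one to a nitrile sulfide.

Two bonds break: C7-O2 and S4-C8. No bond forms between atoms that are apart in the starting material. Both breaks run through the same ring, a five-membered ring of C8, O2, C7, N6 and S4, in that order, closed by the bond from S4 back to C8. C8 is the carbonyl carbon of this ring: it bears an exocyclic oxygen by a double bond, and its two ring neighbours are O2 and S4. O2 links C8 to C7. C7 is drawn with a double bond to N6, and N6 is singly bonded to S4. N6 and S4 carry no substituent. C7 carries the only substituent on the ring, a thiophene joined through the carbon next to the thiophene sulfur. The other carbon next to that sulfur bears a dioxolane, a five-membered cyclic acetal, attached through the carbon between its two oxygens. No bond of the thiophene or of the dioxolane changes.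

The ring opens into two molecules. In carbon dioxide, C8 keeps its exocyclic oxygen and C8-O2 rises to a double bond. In the nitrile sulfide, C7-N6 is a triple bond, and C7 still bears the thiophene with its acetal. N6 stays joined to S4 and has a formal plus charge, while S4, now the terminal atom of the chain, has a formal minus charge.

B3LYP-D3(BJ)/def2-SVP for energies, geometries and harmonic frequencies alike, an ideal gas at 298.15 K and 1 atm; in this class one molecule passes through the saddle point, and barriers count from the reactant at its lowest located minimum. A Gibbs free energy of activation adds to the electronic barrier the changes in zero-point energy, thermal enthalpy and, times minus the temperature, entropy. In electronic energy 33.6 kcal/mol, in free energy 30.1 kcal/mol: this reaction's correction comes to -3.5 kcal/mol. The entropy term alone comes to -2.0 kcal/mol: a single molecule keeps its translation and nearly all its rotation on the way to the saddle point. Four in five of 197 counted reactions of the class show a correction from -4.0 kcal/mol to -2.9 kcal/mol, median -3.4 kcal/mol; here it lies inside that range. Among these reactions a correction of -3.4 kcal/mol brought the electronic barrier to the one in free energy, within a margin of 0.6 kcal/mol, in at least four cases in five. For this reaction the median correction gives 30.2 kcal/mol, the computed barrier 30.1 kcal/mol: a gap of 0.1 kcal/mol, inside the margin. On the same geometries the more reliable ωB97M-V/def2-TZVP gives this step an electronic barrier of 41.8 kcal/mol.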